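What happens when vinyl alcohol meets propylamine in this step, and how high is its barrier?

Let us begin with the drawing, `O[CH:3]=[CH2:8].C[CH2:4][CH2:1]N>>C/[CH:4]=[CH:1]/N.O[CH2:3][CH3:8]`, and with what sits at the reacting atoms: a hydroxyl group on C3, and an amino group on C1.

What changes in this step is this: two carbon-hydrogen bonds form, two carbon-hydrogen bonds break, a carbon-carbon single bond becomes a double bond and a carbon-carbon double bond becomes a single bond; the class of this step holds steps that start from two molecules, taken from a public data set and computed anew, that share one pattern of such changes with it.

For the class it counts which bonds change and which of them share an atom, nothing else in the molecules; no member has more than 10 non-hydrogen atoms.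

Take the two molecules in turn. In vinyl alcohol, `[CH2:8]=[CH:3]O`, C3 bears the hydroxyl group and one hydrogen, and its double bond runs to C8, a methylene end. Propylamine, `C[CH2:4][CH2:1]N`, is an open chain of three carbons. Its C1 bears the amino group and two hydrogens, one of them H1. Its C4 is the middle carbon of the chain, joined to C1 on one side and to the methyl group on the other, and it also bears two hydrogens, one of them H4.

The alcohol takes one hydrogen from each of these two neighbouring carbons. H1 passes from C1 to C3: H1-C1 breaks and C3-H1 forms. H4 passes from C4 to C8: H4-C4 breaks and C8-H4 forms. In the same step, C1-C4 rises to a double bond and C3-C8 drops to a single bond. At the saddle point, the reacting atoms form a ring of six atoms.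

The products are the enamine `C/[CH:4]=[CH:1]/N`, whose new double bond joins C1, bearing the amino group, to C4, bearing the methyl group, and ethanol, `[CH3:8][CH2:3]O`, in which C3 has gained H1 and C8 has gained H4.

B3LYP-D3(BJ)/def2-SVP for energies, geometries and harmonic frequencies alike, ideal gases at 298.15 K and 1 atm each; in this class two molecules meet at the saddle point, and barriers count from the separated molecules.

The Gibbs free energy of activation is the electronic barrier plus the changes in zero-point energy and thermal enthalpy, plus the entropy term, which is minus the temperature times the change in entropy.

This step has an electronic barrier of 45.0 kcal/mol; in free energy it stands at 53.3 kcal/mol: a correction of +8.3 kcal/mol.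

By itself the entropy term is +12.1 kcal/mol: two molecules that moved freely are one unit at the saddle point, and that motion is now vibration.

+8.1 kcal/mol is the median correction over 74 of the class's steps, and +7.2 kcal/mol to +9.0 kcal/mol holds four in five of them; the step told here lies inside that range.

A margin of 0.9 kcal/mol around the electronic barrier plus 8.1 kcal/mol took in at least four in five of these steps: keep it for a further step.

This step's own sum, 53.1 kcal/mol, misses the computed 53.3 kcal/mol by 0.2 kcal/mol: inside the margin. B3LYP-D3(BJ)/def2-SVP puts this step's electronic barrier too low: on the same geometries ωB97M-V/def2-TZVP gives 55.1 kcal/mol.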